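`O=[CH:9][CH:4]=[C:3](O)O`

The ring of four atoms in which the bonds change, made up of C3, C4, C9 and H9, belongs to the saddle point of the step `O=[CH:9][CH:4]=[C:3](O)O>>O=[C:9]=[CH:4][CH:3](O)O`. In the reactant, H9 is bonded to C9, the carbon that also carries the doubly bonded oxygen. C9 is joined by a single bond to C4, and C4 is doubly bonded to C3, which bears two hydroxyl groups. The step carries H9 from one end of this chain of three carbons to the other: C3-H9 forms and C9-H9 breaks. In the same step, C3-C4 drops to a single bond and C9-C4 rises to a double bond. The product therefore has C9 doubly bonded to both its oxygen and C4, while C3 holds two hydroxyl groups, the former H9 and C4 through single bonds.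

The saddle point and the minima on both sides were optimised at B3LYP-D3(BJ)/def2-SVP, and each further level here is a single point on those structures. How high is the barrier to this hydrogen shift? What reaction energy belongs to it? How far do the two numbers differ from level to level?

Unless something else is named, an energy here is an electronic energy at B3LYP-D3(BJ)/def2-SVP in the gas phase, and a barrier is counted from the minimum at the reactant end of the path. The calculation arrives at a barrier in electronic energy above the minimum at the reactant end of the path at B3LYP-D3(BJ)/def2-SVP in the gas phase that comes to 58.5 kcal/mol. Alongside it stands a reaction energy in electronic energy between the minima at the two ends of the path at B3LYP-D3(BJ)/def2-SVP in the gas phase that comes to 16.2 kcal/mol.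

The next level keeps the basis set and leaves out the dispersion term. Here the step has a barrier in electronic energy above the minimum at the reactant end of the path at B3LYP/def2-SVP//B3LYP-D3(BJ)/def2-SVP in the gas phase that comes to 58.6 kcal/mol. At B3LYP-D3(BJ)/def2-SVP, in electronic energy, the D3(BJ) dispersion term moves the barrier, counted from the minimum at the reactant end of the path, by 0.1 kcal/mol, which counts as about the same. For the two ends of the path, the same level has a reaction energy in electronic energy between the minima at the two ends of the path at B3LYP/def2-SVP//B3LYP-D3(BJ)/def2-SVP in the gas phase that comes to 15.9 kcal/mol.

The remaining two levels change both the density functional and the basis set. The first of them brings a barrier in electronic energy above the minimum at the reactant end of the path at M06-2X/def2-TZVP//B3LYP-D3(BJ)/def2-SVP in the gas phase that comes to 61.2 kcal/mol. The step then carries a reaction energy in electronic energy between the minima at the two ends of the path at M06-2X/def2-TZVP//B3LYP-D3(BJ)/def2-SVP in the gas phase that comes to 10.8 kcal/mol. Set against B3LYP-D3(BJ)/def2-SVP, M06-2X/def2-TZVP//B3LYP-D3(BJ)/def2-SVP raises the barrier, counted from the minimum at the reactant end of the path, by 2.7 kcal/mol, both in electronic energy in the gas phase.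

The last level assigns the step a barrier in electronic energy above the minimum at the reactant end of the path at ωB97M-V/def2-TZVP//B3LYP-D3(BJ)/def2-SVP in the gas phase that comes to 59.2 kcal/mol. Its two end points are separated by a reaction energy in electronic energy between the minima at the two ends of the path at ωB97M-V/def2-TZVP//B3LYP-D3(BJ)/def2-SVP in the gas phase that comes to 11.0 kcal/mol. Set against B3LYP-D3(BJ)/def2-SVP, ωB97M-V/def2-TZVP//B3LYP-D3(BJ)/def2-SVP moves the barrier, counted from the minimum at the reactant end of the path, by 0.7 kcal/mol, which counts as about the same, both in electronic energy in the gas phase.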